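Notes for later. Reactant end of the path: two molecules, with neither new bond drawn between them yet. As drawn, the step is `COC(=O)[CH:6]=[N+:9]=[N-:4].COC(=O)C[C:2]#[C:1]C>>COC(=O)C[C:2]1=[C:1](C)[C@@H:6](C(=O)OC)[N:9]=[N:4]1`.

The step drawn here, read from left to right, is a 1,3-dipolar cycloaddition of a diazo compound to an alkyne.

Reading the left side: `COC(=O)[CH:6]=[N+:9]=[N-:4]` is the diazo compound. C6 carries one hydrogen and an ester group and is double-bonded to N9, and N9 is double-bonded to N4 at the end of the chain. N9 holds the formal plus charge, N4 the formal minus. The other molecule, `COC(=O)C[C:2]#[C:1]C`, has its triple bond between C1 and C2. C1 carries a methyl group. C2 carries a methylene group, and that methylene leads on to a second ester group.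

Reading the right side: `COC(=O)C[C:2]1=[C:1](C)[C@@H:6](C(=O)OC)[N:9]=[N:4]1` has a ring of five atoms, running C6, C1, C2, N4, N9 and back to C6. Two bonds form: C6-C1 and N4-C2. C6-N9 drops to a single bond. C1-C2 is drawn triple on the left and double on the right. The methyl group stays on C1, the methylene on C2, and the ester group and the hydrogen on C6.

One convention for every energy in these notes: unless something else is named, barriers are counted from the complex of the two partners and given in electronic energy, in the gas phase, at B3LYP-D3(BJ)/def2-SVP. And for the bonds, by bond order is meant the Wiberg bond order in the IAO basis.

The atoms to watch are C6 and C1 on one side, N4 and C2 on the other. 2% into the stretch of the path in which the bonds change, the electronic energy at B3LYP-D3(BJ)/def2-SVP in the gas phase stands at 17.3 kcal/mol above the complex of the two partners; C6-C1 is 2.63 Å long (bond order 0.06), N4-C2 is 2.52 Å long (0.06).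

Where does the transition state lie? 35% of the stretch of the path in which the bonds change lies before the transition state.

And how far along is it by the bonds' own progress? Judged by how far the bond changes have come at the transition state, 29% on average (under 40% early, over 60% late), the transition state is early; the per cent of the stretch says where it lies on the way, which is another measure.

How high does it stand? The climb to it comes out as a barrier of 27.2 kcal/mol above the complex of the two partners, in electronic energy at B3LYP-D3(BJ)/def2-SVP in the gas phase. Beside it stands a barrier of 29.0 kcal/mol above the complex of the two partners, in electronic energy at ωB97M-V/def2-TZVP//B3LYP-D3(BJ)/def2-SVP in the gas phase.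

In the optimised transition state the reacting atoms form a ring of five atoms. The carbonyl group on C6 is s-trans: its oxygen lies on the side of its bond to C6 away from the double bond C6-N9.

Along the path the bonds change in one stage.

Now C6-C1 and N4-C2 once more. 99% into the stretch of the path in which the bonds change, the electronic energy at B3LYP-D3(BJ)/def2-SVP in the gas phase stands at 23.9 kcal/mol below the complex of the two partners; C6-C1 is 1.56 Å long (bond order 0.96), N4-C2 is 1.51 Å long (1.02).

The point at 99% of that stretch is not the path's end: its energy stands 11.3 kcal/mol above the minimum at the product end of the path. The calculation gives a reaction energy that comes to -35.2 kcal/mol between the minima at the two ends of the path, in electronic energy at B3LYP-D3(BJ)/def2-SVP in the gas phase.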